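On the labelled structures of `c1(Cl)ccc(cc1)[C@@H]1CCNC[C@H]1NC(c1n(C)cc(c1)-c1n(C)nc[c:5]1[Cl:9])=O.[n-:4]1nccc1>>[C@@H]1(c2ccc(cc2)Cl)CCNC[C@H]1NC(c1n(cc(-c2n(nc[c:5]2-[n:4]2nccc2)C)c1)C)=O.[Cl-:9]`, C5 is a carbon of the pyrazole ring of the substrate and carries Cl9. One neighbour of C5 is a ring carbon that bears a pyrrole ring and is bonded to the methylated ring nitrogen. The other neighbour is a ring carbon with a hydrogen on it, bonded to the second ring nitrogen. The chlorine on the phenyl ring is untouched in the product. In the pyrazolide, a five-membered ring, N4 carries the formal negative charge. As drawn, the step is an attack by an anion at an aromatic carbon that bears a halogen. C5-N4 forms and C5-Cl9 breaks, and chloride is the second product.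

How high is the saddle point between these two sides? Does the answer remain one number when the kind of energy or the zero of the count changes?

For a first number, the zero is the isolated molecules, with gas-phase electronic energy, unless said otherwise. The source of both energies and geometries is the neural network potential OrbMol v2. The calculation assigns the step a barrier of 17.1 kcal/mol, in electronic energy, above the separate molecules. One initial conformer underlies the barrier.

The kind of energy comes next. The treatment of low modes after Grimme places the entropy of each vibration between that of a harmonic oscillator and that of a free rotor, the softer the vibration the closer to the rotor, while zero-point energy and enthalpy stay harmonic. In free energy (298 K and 1 atm, low modes treated after Grimme), the barrier counted from the separated molecules lies 13.4 kcal/mol above its value in electronic energy. The step then carries a barrier of 30.5 kcal/mol, in free energy, above the separate molecules.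

From where is the barrier counted? Two partners offer two zeros: the separated molecules, and the minimum that the two form on meeting. Counting from the partners' complex instead of the separate molecules puts 27.9 kcal/mol on the electronic barrier. The second count assigns the step a barrier of 45.0 kcal/mol, in electronic energy, above the partners' complex. Its free-energy counterpart is a barrier of 44.6 kcal/mol, in free energy, above the partners' complex.

This step has a -29.4 kcal/mol reaction energy, in electronic energy, from start to end of the path, the products lying together as one complex (a count from the complex of the reactants, not from the isolated molecules). The potential mimics ωB97M-V in def2-TZVPD. To agree with DFT on similar steps, the energy of the saddle point was lowered by three tenths of a kcal/mol.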